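Visible to the forecaster: the structures, the bonds that change, the level and the medium. Hidden from it: every number of the calculation. The reaction as drawn is `CC(C)c1cccc[n:8]1.[CH3:5][Br:4]>>CC(C)c1cccc[n+:8]1[CH3:5].[Br-:4]`.

As drawn, from left to right, this step is a Menshutkin-type alkylation of an azine at nitrogen by an alkyl halide.

Partner A is `CC(C)c1cccc[n:8]1`, which bears N8, and partner B is `[CH3:5][Br:4]`, which bears Br4 and C5. Reading the drawing: partner A is a six-membered ring with N8 in it and an isopropyl group on the ring carbon next to N8. Partner B is a methyl group, C5, joined to Br4. N8-C5 forms and C5-Br4 breaks, so N8 carries a formal plus charge on the right-hand side and Br4 stands there as bromide. Two neutral molecules go in, and a cation and an anion come out.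

The forecaster reasoned that N8 would attack C5 from the back and push out Br4. The forecaster reasoned that the polar medium should favour the transition state because charge is being created from neutral molecules. The isopropyl group was thought to raise the energy of the nitrogen lone pair and so to help on that count. The forecaster judged that the same group would also get in the way of the incoming methyl carbon. The penalty should be real but not severe for a methyl electrophile. The forecaster expected a barrier above that of unsubstituted pyridine with partner B. The forecaster assumed that the entropy lost in bringing two molecules together would add to it. For the geometry, the forecaster pictured a fairly symmetric transition state for a methyl transfer. C5-Br4 should be stretched from its equilibrium length, and N8-C5 should still be long. The isopropyl group should hold N8 further out than in a case without that group. The forecaster concluded that the transition state would be central.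

Over to the calculation. The path runs in one stage. The saddle point carries a single imaginary frequency of 461i cm-1 and an angle N8-C5-Br4 of 178° at the transition state.

For the forming bond the calculation has an N8-C5 distance of 1.48 Å at the product end of the path and an N8-C5 distance of 2.18 Å at the transition state. The forecast of 2.15 Å for N8-C5 is 0.03 Å shorter than the calculated value and counts as a hit.

The bond that breaks goes from a C5-Br4 distance of 1.97 Å at the reactant end of the path to a C5-Br4 distance of 2.39 Å at the transition state. As for this second distance, the forecast of 2.42 Å for C5-Br4 is 0.03 Å longer than the calculated value and counts as a hit.

How far have the two bonds come? By bond order is meant the Wiberg bond order in the IAO basis, by charge the IAO charge, at B3LYP-D3(BJ)/ma-def2-SVP (with p functions on hydrogen). The saddle point has an N8-C5 bond order of 0.32 at the transition state and a C5-Br4 bond order of 0.56. N8-C5 has made 34% of its change in bond order, and C5-Br4 has made 44% of its change in bond order. On average the two forming and breaking bonds stand at 39% of their change in bond order, with a synchronicity of 0.86 at the transition state. The blind forecast that the transition state would be central does not hold: the transition state is early.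

Charges next. The attacking end has a charge of -0.34 e on N8 at the reactant end of the path and a charge of -0.20 e on N8 at the transition state. The leaving end has a charge of -0.12 e on Br4 at the reactant end of the path and a charge of -0.57 e on Br4 at the transition state. Between the partners, partner A has given up 0.26 e of charge at the transition state, and partner B has taken up 0.26 e of charge at the transition state.

Now the energies. What follows is free energy (low modes after Grimme, 1 M) at ωB97M-V/def2-TZVP on geometries from B3LYP-D3(BJ)/ma-def2-SVP (with p functions on hydrogen) in a conductor-like polarizable continuum model of acetonitrile wherever nothing else is named, with each barrier counted from the separated molecules; the geometries were optimised in that medium too. The step as drawn comes with a -9.8 kcal/mol reaction energy in free energy (low modes after Grimme, 1 M) between the separate, relaxed molecules of the two sides at ωB97M-V/def2-TZVP//B3LYP-D3(BJ)/ma-def2-SVP (with p functions on hydrogen) in a conductor-like polarizable continuum model of acetonitrile. To get there the molecules must pass a barrier in free energy (low modes after Grimme, 1 M) above the separated molecules at ωB97M-V/def2-TZVP//B3LYP-D3(BJ)/ma-def2-SVP (with p functions on hydrogen) in a conductor-like polarizable continuum model of acetonitrile that comes to 25.7 kcal/mol. The blind forecast of 25.0 kcal/mol for the barrier in free energy (low modes after Grimme, 1 M) above the separated molecules at ωB97M-V/def2-TZVP//B3LYP-D3(BJ)/ma-def2-SVP (with p functions on hydrogen) in a conductor-like polarizable continuum model of acetonitrile lies 0.7 kcal/mol under the calculated value and counts as a hit.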